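`Fc1ccccc1[C:2]#[N+:1][S-:5].C[C:6]#[C:4]Br`

A fluorinated phenyl ring sits directly on C2, with its fluorine on the ring carbon next to the point of attachment, and a methyl group and a bromine sit on the two ends of the alkyne in `Fc1ccccc1[C:2]#[N+:1][S-:5].C[C:6]#[C:4]Br>>C[c:6]1[s:5][n:1][c:2](-c2ccccc2F)[c:4]1Br`. The step drawn here, read from left to right, is a 1,3-dipolar cycloaddition of a nitrile sulfide to an alkyne. The left-hand partner, `Fc1ccccc1[C:2]#[N+:1][S-:5]`, is a chain of three atoms: C2, triple-bonded to N1, and then S5. N1 carries the formal plus charge and S5 the formal minus charge. C2 has one other neighbour, the aryl ring, and S5 has no neighbour beyond N1. The other partner, `C[C:6]#[C:4]Br`, is a short bromoalkyne. Its triple bond runs between C4 and C6; C4 carries the bromine and C6 carries the methyl group. Neither alkyne carbon bears a hydrogen. Two new bonds are needed, one at each end of the three-atom chain. C2-C4 forms, joining the aryl-bearing carbon to the bromine-bearing carbon. S5-C6 forms, joining the sulfur to the methyl-bearing carbon. The nitrogen-sulfur link stays in place, and the fluorine, the bromine and the methyl group keep their bonds. C2-N1 and C4-C6 are triple bonds on the left of the arrow and ring bonds on the right. The product, `C[c:6]1[s:5][n:1][c:2](-c2ccccc2F)[c:4]1Br`, is an isothiazole: its new five-membered ring holds C2, C4, C6, S5 and N1, with the aryl ring on C2, the bromine on C4 and the methyl group on C6, and the formal charges are gone. Geometries from B3LYP-D3(BJ)/def2-SVP; on them electronic energies in the gas phase, barriers from the separated molecules. Between B3LYP/def2-SVP and B3LYP-D3(BJ)/def2-SVP this step's barrier moves by -9.6 kcal/mol: from 18.4 kcal/mol to 8.8 kcal/mol. For that change the class's median is -8.1 kcal/mol over 298 steps computed alike; eight of ten lie between -10.0 kcal/mol and -6.1 kcal/mol; this step lies inside that span. In eight of ten or more of these steps the class's median, added to the barrier at B3LYP/def2-SVP, gave the barrier at B3LYP-D3(BJ)/def2-SVP to within 2.0 kcal/mol: on a next step of the class computed alike allow for that much. This step's own sum, 10.3 kcal/mol, misses its barrier at B3LYP-D3(BJ)/def2-SVP by 1.5 kcal/mol: within the allowance.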